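`Br/[CH:3]=[CH:6]/[CH:4]=[CH2:8].O=C(C(F)(F)F)[CH:9]=[CH2:7]`

Student: If I quote a barrier for this cycloaddition, how far does the number depend on the level I name beside it?

Tutor: Begin with the ring in which the bonds change. At the saddle point the reacting atoms C3, C6, C4, C8, C9 and C7 form a ring of six atoms, with an endo approach and the trifluoroacetyl carbonyl group s-cis to the C9-C7 double bond. The diene is `Br/[CH:3]=[CH:6]/[CH:4]=[CH2:8]`, with bromine on C3, and its partner is `O=C(C(F)(F)F)[CH:9]=[CH2:7]`, where C9 bears the trifluoroacetyl group and C7 is the methylene end. Two bonds form: C8-C9 closes at one end of the diene and C3-C7 closes at the other. Within the diene, C8-C4 drops to a single bond, C6-C3 drops to a single bond, and C4-C6 rises to a double bond. In the partner, C9-C7 drops to a single bond. The result is `O=C(C(F)(F)F)[C@H:9]1[CH2:8][CH:4]=[CH:6][C@@H:3](Br)[CH2:7]1`.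

The drawing gives all of that, but it holds no energy. How high is the saddle point above the two separate molecules, and what does each level make of it? A convention comes in here: what follows is electronic energy at B3LYP-D3(BJ)/def2-SVP in the gas phase wherever nothing else is named, with each barrier counted from the separated molecules. The saddle point and the minima on both sides were optimised at that level, and every other level is a single point on those structures.

At the geometry's own level the calculation finds a barrier of 6.6 kcal/mol in electronic energy above the separated molecules at B3LYP-D3(BJ)/def2-SVP in the gas phase. The product side comes with a reaction energy in electronic energy between the separate, relaxed molecules of the two sides at B3LYP-D3(BJ)/def2-SVP in the gas phase that comes to -46.8 kcal/mol.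

Now take the levels by their names, and start with the other basis set under the same functional name. That gives a barrier of 6.2 kcal/mol in electronic energy above the separated molecules at B3LYP-D3(BJ)/6-31G(d)//B3LYP-D3(BJ)/def2-SVP in the gas phase. Held beside the starting value, set against B3LYP-D3(BJ)/def2-SVP, B3LYP-D3(BJ)/6-31G(d)//B3LYP-D3(BJ)/def2-SVP moves the barrier, counted from the separated molecules, by 0.4 kcal/mol, which counts as about the same, both in electronic energy in the gas phase.

Next comes the level whose name lacks the dispersion label, with a barrier of 17.2 kcal/mol in electronic energy above the separated molecules at B3LYP/6-31G(d)//B3LYP-D3(BJ)/def2-SVP in the gas phase. As for the shift, set against B3LYP-D3(BJ)/def2-SVP, B3LYP/6-31G(d)//B3LYP-D3(BJ)/def2-SVP raises the barrier, counted from the separated molecules, by 10.7 kcal/mol, both in electronic energy in the gas phase.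

Then the second functional name, on the geometry's own basis set, where the single points yield a barrier of 5.1 kcal/mol in electronic energy above the separated molecules at PBE0-D3(BJ)/def2-SVP//B3LYP-D3(BJ)/def2-SVP in the gas phase. Here set against B3LYP-D3(BJ)/def2-SVP, PBE0-D3(BJ)/def2-SVP//B3LYP-D3(BJ)/def2-SVP lowers the barrier, counted from the separated molecules, by 1.5 kcal/mol, both in electronic energy in the gas phase.

What remains is the triple-zeta level, with a barrier of 8.3 kcal/mol in electronic energy above the separated molecules at PBE0-D3(BJ)/def2-TZVP//B3LYP-D3(BJ)/def2-SVP in the gas phase. For this one, set against B3LYP-D3(BJ)/def2-SVP, PBE0-D3(BJ)/def2-TZVP//B3LYP-D3(BJ)/def2-SVP raises the barrier, counted from the separated molecules, by 1.7 kcal/mol, both in electronic energy in the gas phase.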